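For the step `C[C@:4]1([CH:9]=O)[CH:1]=[CH:7][CH:8]=[C:3]1c1ccc(C(F)(F)F)cc1>>C[C:4]1=[C:3](c2ccc(C(F)(F)F)cc2)[CH:8]=[CH:7][C@@H:1]1[CH:9]=O`, how high is the barrier at each of three levels of theory, and what reaction energy goes with it?

The bond C9-C1 has to be made and the bond C9-C4 has to be broken. Read the reactant ring by ring: it has five carbon atoms, and C4 is its one saturated member, carrying the methyl group and the aldehyde group through C9. C3, a ring neighbour of C4, carries the trifluoromethylphenyl group. C1, the other ring neighbour of C4, carries a hydrogen. The ring double bonds of the reactant are C1-C7 and C8-C3. In the same step C1-C7 drops to a single bond and C8-C3 drops to a single bond, while C4-C3 rises to a double bond and C7-C8 rises to a double bond. The methyl group stays on C4, the aryl group stays on C3, and the oxygen stays on C9. The stereocentre of the reactant is C4; that of the product is C1, which now holds its hydrogen and the aldehyde group.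

The step drawn here, read from left to right, is a [1,5]-sigmatropic shift of an acyl group around a cyclopentadiene ring.

Two questions remain open. How high does the saddle point of this shift stand above the reactant, and how much does that figure differ from one level to another?

The saddle point and the minima on both sides were optimised at B3LYP-D3(BJ)/def2-SVP, and the two other levels are single points on those geometries. The level is B3LYP-D3(BJ)/def2-SVP in the gas phase and the energies are given in electronic energy, unless something else is named; a barrier is counted from the reactant at its lowest located minimum. For the passage of the aldehyde group between the ring carbons, the calculation gives a barrier of 16.1 kcal/mol in electronic energy above the reactant at its lowest located minimum at B3LYP-D3(BJ)/def2-SVP in the gas phase. The step as a whole carries a 1.2 kcal/mol reaction energy in electronic energy between the separate, relaxed molecules of the two sides at B3LYP-D3(BJ)/def2-SVP in the gas phase.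

Now the functional changes, and with it the basis set: the next level is M06-2X/6-31G(d). Its single points give a barrier of 15.1 kcal/mol in electronic energy above the reactant at its lowest located minimum at M06-2X/6-31G(d)//B3LYP-D3(BJ)/def2-SVP in the gas phase. For the two sides, the same single points yield a 1.0 kcal/mol reaction energy in electronic energy between the separate, relaxed molecules of the two sides at M06-2X/6-31G(d)//B3LYP-D3(BJ)/def2-SVP in the gas phase.

Then M06-2X/def2-TZVP keeps that functional and changes the basis set. The shift here comes out with a barrier of 14.6 kcal/mol in electronic energy above the reactant at its lowest located minimum at M06-2X/def2-TZVP//B3LYP-D3(BJ)/def2-SVP in the gas phase. Reactant and product are separated by a 0.4 kcal/mol reaction energy in electronic energy between the separate, relaxed molecules of the two sides at M06-2X/def2-TZVP//B3LYP-D3(BJ)/def2-SVP in the gas phase.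

How large is the difference in the barrier between the geometry's own level and this last one? Set against B3LYP-D3(BJ)/def2-SVP, M06-2X/def2-TZVP//B3LYP-D3(BJ)/def2-SVP lowers the barrier, counted from the reactant at its lowest located minimum, by 1.5 kcal/mol, both in electronic energy in the gas phase.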